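`CC(C)/[CH:3]=[S+:4]/[O-:9].CC(C)O[CH:8]=[CH2:5]>>CC(C)O[C@H:8]1[O:9][S:4][C@@H:3](C(C)C)[CH2:5]1`

`CC(C)/[CH:3]=[S+:4]/[O-:9].c1coc([CH:8]=[CH2:5])c1>>CC(C)[C@@H:3]1[S:4][O:9][C@H:8](c2ccco2)[CH2:5]1`

One class holds both reactions shown: taken from left to right as drawn, either one is a 1,3-dipolar cycloaddition of a sulfine (a thiocarbonyl oxide) to an alkene.

One group separates the two reactions: the group on C8, which is isopropoxy in the isopropoxy member and 2-furyl in the 2-furyl member. On the left-hand side of each stand two molecules. One is the sulfine, identical in both members, with a double bond C3-S4, a formal positive charge on S4 and a formal negative charge on O9. The other is an alkene with the double bond C5-C8. On the right-hand side of each stands one molecule, neutral as drawn, with a ring of five atoms: C3, S4, O9, C8 and C5. Two bonds form, C3-C5 and O9-C8, and they close that ring. C3-S4 drops to a single bond, and C5-C8 drops to a single bond. The changed group sits directly on C8, an atom whose bonds change, on both sides of each reaction. On the left-hand side C8 is an alkene carbon; on the right-hand side it is a ring carbon bonded to O9 and C5. The isopropoxy member attaches its group to C8 through the group's oxygen atom, and the 2-furyl member through a carbon of the furan ring, next to the oxygen of that ring.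

Gas phase and electronic energy are common to the four reaction energies; structures are not part of the comparison: reactants and products are those optimised at B3LYP-D3(BJ)/def2-SVP for both levels; both reaction energies are defined alike: the difference between the separate, relaxed molecules of the two sides, with the left-hand side subtracted; reaction energies are ranked with their signs, the more negative being the lower, and not ranked at 1.0 kcal/mol or less apart.

For the reaction energy at M06-2X/def2-TZVP the calculation returns -40.8 kcal/mol for the isopropoxy member and -32.9 kcal/mol for the 2-furyl member, so that the isopropoxy member lies 7.9 kcal/mol lower.

Taken at ωB97M-V/def2-TZVP, the reaction energy is -40.7 kcal/mol in the isopropoxy member's case and -32.8 kcal/mol in the 2-furyl member's: a difference of 7.9 kcal/mol, and the isopropoxy member lies lower.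

The difference, the 2-furyl member's reaction energy less the isopropoxy member's, is itself a reaction energy: that of a formal exchange, the 2-furyl member's reaction run forwards and the isopropoxy member's run backwards.

The isopropoxy member's reaction energy shifts by +0.1 kcal/mol between M06-2X/def2-TZVP and ωB97M-V/def2-TZVP; the 2-furyl member's shifts by +0.1 kcal/mol; the difference is +7.9 kcal/mol both times: unchanged to the tenth.

The count for this class covers 480 pairs built from 376 reactions: the median shift of a reaction energy is 0.6 kcal/mol in size, the median change of a difference 0.3 kcal/mol; eight in ten differences change by 0.7 kcal/mol or less; a lower member can be named at M06-2X/def2-TZVP in 354 pairs: at ωB97M-V/def2-TZVP the same member is lower in 334, the other in none, and the call is too close in 20; that count includes this pair.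

For one more pair from the class, the difference at M06-2X/def2-TZVP serves as the estimate at ωB97M-V/def2-TZVP, to within 0.7 kcal/mol eight times out of ten; the ranking is kept in 334 of 354 ranked pairs; single reaction energies are shifted at least twice as much, 0.6 kcal/mol against 0.3 kcal/mol in the median; the 0.7 kcal/mol reflects how the differences scatter, not how accurate either level is.

In this pair the difference is the same to the tenth at both settings, within the rule's 0.7 kcal/mol; the ranking is the same both times: the isopropoxy member lies lower at M06-2X/def2-TZVP and at ωB97M-V/def2-TZVP.

How often such an estimate holds was counted on some computed cases of the class; for further cases it may hold less often.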